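In `C[C:9](C)([C-:6]=[NH2+:7])[C:8](=O)O>>C[C:9](C)=[C:6]([C:8](=O)O)[NH2:7]`, the bond to be made is C8-C6 and the bond to be broken is C8-C9. In this step, as in every member of its class, a carbon-carbon bond forms, a carbon-carbon bond breaks, a carbon-carbon single bond becomes a double bond and a carbon-nitrogen double bond becomes a single bond; the members are steps that start from one molecule, all from a public data set and recomputed here. The class takes in which changing bonds share an atom and leaves out all else in a structure; in size the members go up to 9 non-hydrogen atoms.

What is the reactant? It is one neutral molecule with two formal charges on neighbouring atoms. C6 carries the negative charge and N7 the positive charge, and a double bond joins them. N7 bears two hydrogens. C6 bears no hydrogen, and C9 is its one other neighbour.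

What sits at C9? This carbon is quaternary: it holds two methyl groups, C6 and C8. C8 is the carbon of a carboxylic acid group, with its carbonyl oxygen and its hydroxyl group, and C9 is its one carbon neighbour.

Which atoms make up the ring at the saddle point? C6, C8 and C9 form a three-membered ring there, and N7 lies outside it.

What else changes between the labelled atoms? C6-C9 rises to a double bond, and C6-N7 drops to a single bond.

What is new in the product? The molecule carries no formal charge. C6 bears the carboxylic acid group, an amino group and the double bond to C9, and C9 bears two methyl groups on that double bond.

Both barriers count from the minimum at the reactant end of the path, at B3LYP-D3(BJ)/def2-SVP, with geometries and harmonic frequencies of that level, as an ideal gas at 298.15 K and 1 atm; in this class one molecule passes through the saddle point. Zero-point energy, thermal enthalpy and entropy all change on the way up; the first two changes, and minus the temperature times the third, make the electronic barrier a free energy of activation. This step's barrier: 26.1 kcal/mol in electronic energy, 24.8 kcal/mol in free energy; the correction is -1.3 kcal/mol. 114 of this class's steps give a median correction of -1.3 kcal/mol; their middle four fifths span -2.2 kcal/mol to -0.5 kcal/mol; the step told here lies inside that range. With only the electronic barrier of a further step in hand: take off 1.3 kcal/mol, keep 0.9 kcal/mol as margin; at least four of five counted steps lay inside. On this step the rule predicts 24.8 kcal/mol, the calculation finds 24.8 kcal/mol, 0.0 kcal/mol away, inside the margin.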